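`C[C:1]1=[C:4](c2c(F)c(F)c(F)c(F)c2F)[CH2:7][O:6][S@:9](=O)[CH2:2]1>>C[C:1]([C:4](c1c(F)c(F)c(F)c(F)c1F)=[CH2:7])=[CH2:2].O=[S:9]=[O:6]`

`C[Si](C)(C)O[C:4]1=[C:1](C)[CH2:2][S@@:9](=O)[O:6][CH2:7]1>>C[Si](C)(C)O[C:4]([C:1](C)=[CH2:2])=[CH2:7].O=[S:9]=[O:6]`

The two reactions drawn here belong to one class: read from left to right, each is a retro-hetero-Diels-Alder loss of sulfur dioxide from a sultine to a diene.

The single change between the two structures is the group on C4. The pentafluorophenyl member carries there a benzene ring with five fluorine atoms, bound to C4 through a ring carbon; the trimethylsiloxy member carries an oxygen bound to C4, and that oxygen bears a silicon with three methyl groups. The rest of the drawing is common to both. Each sultine is a six-membered ring running C1, C2, S9, O6, C7, C4 and back to C1, with a double bond between C1 and C4. C1 bears a methyl group, and S9 bears a terminal oxygen outside the ring. Two bonds break: C2-S9 breaks, and C7-O6 breaks. Three bonds of the ring are redrawn as double bonds: C2-C1 rises to a double bond, C4-C7 rises to a double bond, and O6-S9 rises to a double bond. C1-C4 drops to a single bond. C4 is thus one of the ring atoms whose bonding is redrawn, and the group it bears stays attached to it throughout. C4 is also the direct neighbour of C7, the carbon that parts from O6. The products are sulfur dioxide, built from S9, O6 and the terminal oxygen, and a diene whose methylene ends are C2 and C7, with the methyl group on C1 and the varied group on C4.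

The zero of both barriers is the reactant at its lowest located minimum; no lower barrier is named where the two lie within 1.0 kcal/mol; the barriers are told at B3LYP-D3(BJ)/def2-SVP, in the gas phase, all of them; both kinds of energy rest on the geometries computed at B3LYP-D3(BJ)/def2-SVP, and the harmonic frequencies are computed there too; for the free energies every molecule counts as an ideal gas at 1 atm and 298.15 K.

The barriers in electronic energy are 20.5 kcal/mol for the pentafluorophenyl member and 18.0 kcal/mol for the trimethylsiloxy member; between the two lies a gap of 2.5 kcal/mol, the trimethylsiloxy member being the lower.

For the pentafluorophenyl member the barrier in free energy is 18.7 kcal/mol, for the trimethylsiloxy member it is 17.1 kcal/mol: the two lie 1.6 kcal/mol apart, and the trimethylsiloxy member has the lower barrier.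

With the change of the kind of energy the pentafluorophenyl member's barrier moves by -1.8 kcal/mol and the trimethylsiloxy member's by -0.9 kcal/mol: the gap (the trimethylsiloxy member's barrier less the pentafluorophenyl member's) goes from -2.5 kcal/mol to -1.6 kcal/mol and so moves by 0.9 kcal/mol.

With 240 pairs of 221 reactions of this class counted, the sizes of the moves have these medians: 2.0 kcal/mol for a barrier, 0.3 kcal/mol for a gap; for eight of ten gaps the move is 0.6 kcal/mol or less; 117 of the pairs have a gap that is called in electronic energy: in free energy the order is kept in 109 of these, turned round in none and too close to call in 8; the count holds this pair too.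

If a further pair of this class is in question, the gap in free energy is estimated as the gap in electronic energy, plus or minus 0.6 kcal/mol in eight cases of ten; a single barrier is another matter: its median move, 2.0 kcal/mol, is at least twice the gap's, 0.3 kcal/mol; these numbers leave aside how near the harmonic treatment comes to the truth.

For this pair the gap's move is 0.9 kcal/mol: beyond the 0.6 kcal/mol of eight in ten; the pair's order holds: the trimethylsiloxy member has the lower barrier in electronic energy and in free energy.

How often such an estimate holds was counted on some computed cases of the class; for further cases it may hold less often.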